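The alkene `CCC/[CH:7]=[CH:8]/C` has a propyl group on C7 and a methyl group on C8, and each of these two carbons keeps one hydrogen. The peracid `C[C:1](=[O:2])[O:3][OH:4]` carries a methyl group on C1; C1 is double-bonded to O2 and single-bonded to O3, and the chain runs on from O3 to O4, which holds H4. As drawn, the whole step is `CCC/[CH:7]=[CH:8]/C.C[C:1](=[O:2])[O:3][OH:4]>>CCC[C@H:7]1[C@H:8](C)[O:4]1.C[C:1]([OH:2])=[O:3]`. As drawn, from left to right, this step is an epoxidation of an alkene by a peracid (the Prilezhaev reaction). Reading the drawing across, C8-O4 and C7-O4 form, O4-O3 breaks, O4-H4 breaks, and H4-O2 forms. O4 leaves the peracid for C7 and C8, and H4 moves over to O2, giving `CCC[C@@H]1O[C@H]1C` and `CC(=O)O`.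

The forecaster reasoned that the alkyl groups on C7 and C8 would make the alkene a better nucleophile, which would bring the barrier down. The forecaster pictured O4 passing across in one continuous motion, with no intermediate along the way. The forecaster argued that O4 would release H4 only once O2 was basic enough to accept it. The forecaster concluded that O4-H4 would start to change before H4-O2. The forecaster judged the step strongly exothermic and expected an early transition state from that.

Now to the path itself. Throughout what comes, energies are given in electronic energy at B3LYP-D3(BJ)/def2-SVP in the gas phase and a barrier is counted from the complex of the two partners, unless something else is named. Charges are IAO charges and bond orders are Wiberg bond orders in the IAO basis.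

Where does the transition state lie? The transition state is reached at 39% of the stretch of the path in which the bonds change. Around O4, 39% into the stretch of the path in which the bonds change, the electronic energy at B3LYP-D3(BJ)/def2-SVP in the gas phase stands at 17.2 kcal/mol above the complex of the two partners; C8-O4 is 2.08 Å long (bond order 0.29), C7-O4 is 2.12 Å long (0.27), H4-O2 is 1.63 Å long (0.15), O4-H4 is 1.01 Å long (0.71), O4-O3 is 1.83 Å long (0.52). The climb to the transition state comes out as a barrier of 25.7 kcal/mol in electronic energy above the complex of the two partners at ωB97M-V/def2-TZVP//B3LYP-D3(BJ)/def2-SVP in the gas phase. The path's own figure is a barrier of 17.2 kcal/mol in electronic energy above the complex of the two partners at B3LYP-D3(BJ)/def2-SVP in the gas phase. The blind forecast of 14.0 kcal/mol for the barrier in electronic energy above the complex of the two partners at B3LYP-D3(BJ)/def2-SVP in the gas phase turned out 3.2 kcal/mol too low. As for how much bond change that point carries, the blind forecast that the transition state would be early holds: the several forming and breaking bonds have made 27% of their change in bond order at the transition state, on average: by that measure (under 40% early, over 60% late) it is early; where it lies on the way, in per cent of the stretch, is another measure. At the transition state itself, C8-O4 and C7-O4 are about equally far along at the transition state, and O4-O3 is further along than O4-H4 at the transition state.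

Do the bonds change together or one after the other? The blind forecast that the path would run in one stage holds: along the path the bonds change in one stage. On the carbon side of O4, along the path C8-O4 and C7-O4 change together, and along the path C8-O4 changes before O4-H4. On the oxygen side, along the path O4-O3 changes before O4-H4. Then the hydrogen: the blind forecast that O4-H4 would change before H4-O2 along the path does not hold: along the path H4-O2 and O4-H4 change together. In figures, H4-O2 reaches half of its change at 83% of the stretch of the path in which the bonds change, and O4-H4 reaches half of its change at 84% of that stretch.

Turning to H4 and O2, 99% into the stretch of the path in which the bonds change, the electronic energy at B3LYP-D3(BJ)/def2-SVP in the gas phase stands at 29.3 kcal/mol below the complex of the two partners; C8-O4 is 1.58 Å long (bond order 0.84), C7-O4 is 1.62 Å long (0.83), H4-O2 is 1.02 Å long (0.68), O4-H4 is 1.57 Å long (0.18), O4-O3 is 2.31 Å long (0.02). From the point at 99% of that stretch the energy has 29.5 kcal/mol yet to fall to the minimum at the product end of the path. The calculation gives a -58.8 kcal/mol reaction energy in electronic energy between the minima at the two ends of the path at B3LYP-D3(BJ)/def2-SVP in the gas phase.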